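In `CCC(=O)/[C:2](=[CH:7]/[CH-:8][N+:3](C)=[CH2:4])[CH3:9]>>CCC(=O)[C:2](/[CH:7]=[CH:8]\[N:3](C)[CH3:4])=[CH2:9]`, C2 carries the methyl carbon C9 and a propanoyl group, and it stands in a double bond to C7. C7 is joined to C8, and C8 is joined to N3. N3 bears the formal positive charge, a methyl group and the double bond to the methylene carbon C4, while C8 bears the formal negative charge.

Which bonds must change? Reading across the arrow, H9-C9 breaks and H9-C4 forms. C9-C2 rises to a double bond and C2-C7 drops to a single bond. C7-C8 rises to a double bond and N3-C4 drops to a single bond.

As drawn, from left to right, this step is a [1,6] shift of hydrogen from a methyl group, cis to the dipole on the far carbon of the vinyl group, to the methylene end of a vinyl azomethine ylide, giving an N-methyl-1-aminodiene.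

How high is the saddle point between these two ends, and how far does that figure move from one kind of energy to the next?

The level is ωB97M-V/def2-TZVP//B3LYP-D3(BJ)/def2-SVP in the gas phase, the energies are given in electronic energy and a barrier is counted from the minimum at the reactant end of the path, unless something else is named. The calculation assigns this step a 6.7 kcal/mol barrier in electronic energy above the minimum at the reactant end of the path at ωB97M-V/def2-TZVP//B3LYP-D3(BJ)/def2-SVP in the gas phase.

What happens to that figure once molecular vibration enters? Zero-point energy is the energy of vibration that every molecule retains at absolute zero. With this term included, the step has a 4.7 kcal/mol barrier in electronic energy with zero-point energy above the minimum at the reactant end of the path at ωB97M-V/def2-TZVP//B3LYP-D3(BJ)/def2-SVP in the gas phase.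

What does enthalpy make of the same saddle point? Here the climb comes out as a 4.0 kcal/mol barrier in enthalpy above the minimum at the reactant end of the path at ωB97M-V/def2-TZVP//B3LYP-D3(BJ)/def2-SVP in the gas phase.

Where does free energy place it? The harmonic treatment gives the step a 5.4 kcal/mol barrier in free energy (harmonic, 1 atm) above the minimum at the reactant end of the path at ωB97M-V/def2-TZVP//B3LYP-D3(BJ)/def2-SVP in the gas phase. Treating the low modes after Grimme yields a 5.2 kcal/mol barrier in free energy (low modes after Grimme, 1 atm) above the minimum at the reactant end of the path at ωB97M-V/def2-TZVP//B3LYP-D3(BJ)/def2-SVP in the gas phase.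

What remains is the standard state, which is now taken up for each of those two treatments. The harmonic treatment comes to a 5.4 kcal/mol barrier in free energy (harmonic, 1 M) above the minimum at the reactant end of the path at ωB97M-V/def2-TZVP//B3LYP-D3(BJ)/def2-SVP in the gas phase. The treatment after Grimme comes to a 5.2 kcal/mol barrier in free energy (low modes after Grimme, 1 M) above the minimum at the reactant end of the path at ωB97M-V/def2-TZVP//B3LYP-D3(BJ)/def2-SVP in the gas phase.

Where does the step lead? It ends at `[CH2:9]=[C:2](/[CH:7]=[CH:8]\[N:3](C)[CH3:4])C(=O)CC`, in which C2 carries the methylene carbon C9, the propanoyl group and C7, and N3 carries two methyl groups and C8. All atoms of this structure are formally neutral.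

The step has a reaction energy of -15.7 kcal/mol in electronic energy between the minima at the two ends of the path at B3LYP-D3(BJ)/def2-SVP in the gas phase.

The step also has a reaction energy of -20.5 kcal/mol in electronic energy between the minima at the two ends of the path at ωB97M-V/def2-TZVP//B3LYP-D3(BJ)/def2-SVP in the gas phase.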